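Notes to self, reading straight off the drawing: `C[C:6](=[O:10])[C:4](c1ccccn1)=[C:8]=[O:5].C[C:3]#[CH:1]>>C[c:6]1[o:10][cH:1][c:3](C)[c:8](=[O:5])[c:4]1-c1ccccn1`. On the left, `C[C:6](=[O:10])[C:4](=[C:8]=[O:5])c1ccccn1` has three groups around C4: a pyridine ring, joined through the ring carbon next to the ring nitrogen; an acetyl group, whose carbonyl carbon C6 carries a methyl group and the oxygen O10; and a ketene unit, with C4 doubly bonded to C8 and C8 doubly bonded to O5. The partner `[CH:1]#[C:3]C` is propyne: C3 bears a methyl group, C1 bears a hydrogen, and C1-C3 is the triple bond. The step drawn here, read from left to right, is a [4+2] cycloaddition of an alpha-oxoketene with an alkyne to a 4H-pyran-4-one.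

The oxoketene brings the four-atom stretch O10, C6, C4, C8; the alkyne brings the two-atom stretch C1, C3. Two bonds form, both between the two molecules, and none breaks as drawn. O10-C1 is a new bond from the acetyl oxygen to the hydrogen-bearing alkyne carbon. C8-C3 is a new bond from the ketene carbon to the methyl-bearing alkyne carbon. Inside the oxoketene, O10-C6 drops to a single bond, C6-C4 rises to a double bond, and C4-C8 drops to a single bond. In the alkyne, C1-C3 drops to a double bond.

The product `C[c:6]1[o:10][cH:1][c:3](C)[c:8](=[O:5])[c:4]1-c1ccccn1` holds a new six-membered ring of C6, O10, C1, C3, C8 and C4, with O10 as its ring oxygen. C8 now bears O5 as a ring carbonyl, and C1 and C3 sit next to O10 and C8 respectively.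

Gas phase, electronic energies, barriers from the separated molecules; the geometries come from B3LYP-D3(BJ)/def2-SVP. The barrier of this step: 21.1 kcal/mol at B3LYP-D3(BJ)/def2-SVP; 25.1 kcal/mol at B3LYP-D3(BJ)/def2-TZVP; the move, +4.0 kcal/mol. Among the 47 steps of its class computed alike the median move is +3.4 kcal/mol; between +2.9 kcal/mol and +4.1 kcal/mol lie eight of ten: this step lies inside that span. What to allow for on a next step of this class computed alike: 0.7 kcal/mol around the barrier at B3LYP-D3(BJ)/def2-SVP with the class's median added, as in eight of ten or more of these steps. On this step itself 21.1 kcal/mol with the median added gives 24.5 kcal/mol, 0.6 kcal/mol from the 25.1 kcal/mol at B3LYP-D3(BJ)/def2-TZVP: within that allowance.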